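Student: How high is the barrier for this ring expansion, and how close does a forecast made from the drawings alone come to it?

Begin with what the forecaster could see, and what not. It had the two drawn structures, the list of bonds that change, and the method to be used. It had no number of any kind. The reactant is `C=[C:6]1N(C)[CH:9]1[N:8]=[C:2]=N`, a three-membered ring made of C6, C9 and the methylated nitrogen. C6 carries an exocyclic methylene group, and C9 carries N8, which is bonded to C2 in a cumulated chain of nitrogen, carbon and nitrogen. The product is `[H]/N=[C:2]1\[N:8]=[CH:9]N(C)[C:6]1=C`, a five-membered ring. Setting the two drawings side by side, C6-C9 breaks and C2-C6 forms. The four reacting atoms C2, N8, C9 and C6 make a ring of four at the saddle point.

Now the reasoning. The forecaster pictured C6 shifting from C9 to C2 with help from the ring nitrogen. It reasoned that the lone pair of that nitrogen would push electron density toward C9 as the old bond lengthens, and that C6 would take on the character of a nucleophilic carbon closing onto an electrophilic C2. The forecaster argued that opening the small ring should release a good deal of energy. It also thought that breaking a carbon-carbon bond with only partial compensation from the new one would cost energy, and that bending the cumulated arm toward C6 would cost energy too. Weighing these, it expected a barrier of middling height. For the geometry, the forecaster reasoned that the lone pair would let the old bond loosen while the new one is still long, so both distances should be stretched ones. It judged that both bonds would be about equally made and broken, and it guessed a central transition state.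

Then the calculation, geometry to begin with. The saddle point has 2.08 Å for C2-C6 and 1.77 Å for C6-C9 at the transition state. To say how far each bond has changed we need a definition: bond orders are Wiberg bond orders in the IAO basis and charges are IAO charges, at B3LYP-D3(BJ)/def2-SVP on the data set's geometries. With that in hand, the calculation gives a C2-C6 bond order of 0.33 at the transition state and a C6-C9 bond order of 0.53. As an average over both, the two forming and breaking bonds have made 39% of their change in bond order on average.

For the energies a convention is needed: unless something else is named, an energy here is an electronic energy at B3LYP-D3/TZVP in the gas phase, and a barrier is counted from the reactant as the data set optimised it on its own. The energies are the RGD1 data set's own, at B3LYP-D3/TZVP; the set assigned the saddle point to this reaction with a trained classifier and reports no path followed from it at a DFT level; bond orders and charges are ours, at B3LYP-D3(BJ)/def2-SVP on the data set's geometries. The calculation gives a 54.4 kcal/mol barrier in electronic energy at B3LYP-D3/TZVP in the gas phase (above the reactant as the data set optimised it on its own). For the whole step it gives a reaction energy of -47.7 kcal/mol in electronic energy at B3LYP-D3/TZVP in the gas phase (between the molecules of the two sides, each as the data set optimised it on its own). For the way back it gives a reverse barrier of 102.1 kcal/mol in electronic energy at B3LYP-D3/TZVP in the gas phase (above the product as the data set optimised it on its own).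

Now the verdicts, item by item. On the new bond: the blind forecast of 2.25 Å for C2-C6 at the transition state came out 0.17 Å too long. On the old bond: the forecast of 2.05 Å for C6-C9 came out 0.28 Å too long. On where the saddle point lies: the blind forecast that the transition state would be central does not hold: the transition state is early. On the height, which was your question: the blind forecast of 27.0 kcal/mol for the barrier in electronic energy at B3LYP-D3/TZVP in the gas phase (above the reactant as the data set optimised it on its own) came out 27.4 kcal/mol too low.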